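`C[Si](C)(C)O[C:6]1=[CH:4][CH:3]=[CH:9][CH2:7][S:8](=O)(=O)[CH2:2]1`

Look at the sulfur S8 in the ring of the reactant: it carries two oxygens and has a methylene carbon on either side, C2 and C7. Next to C2 stands C6, which bears the trimethylsilyloxy group. Next to C7 stands C9, a ring carbon with one hydrogen. The seven-membered ring holds six carbons and the sulfur, and its two double bonds run between C6 and C4 and between C3 and C9. The reaction as drawn is `C[Si](C)(C)O[C:6]1=[CH:4][CH:3]=[CH:9][CH2:7][S:8](=O)(=O)[CH2:2]1>>C[Si](C)(C)O[C:6](/[CH:4]=[CH:3]\[CH:9]=[CH2:7])=[CH2:2].O=[S:8]=O`. The step drawn here, read from left to right, is a cheletropic loss of sulfur dioxide from a 2,7-dihydrothiepine 1,1-dioxide to a hexa-1,3,5-triene whose middle double bond is cis along the chain.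

The bonds C7-S8 and C2-S8 break, and S8 departs with its two oxygens as `O=S=O`. C6-C2 rises to a double bond, C3-C4 rises to a double bond, and C7-C9 rises to a double bond. C4-C6 and C9-C3 each drop to a single bond. In the open chain `C[Si](C)(C)O[C:6](/[CH:4]=[CH:3]\[CH:9]=[CH2:7])=[CH2:2]`, C2 and C7 are now methylene ends, with sulfur gone from both, and the silyloxy group stands on C6, on the new double bond to C2.

Electronic energies in the gas phase, barriers from the reactant at its lowest located minimum; both levels on geometries from B3LYP-D3(BJ)/def2-SVP. +1.2 kcal/mol: by so much this step's barrier moves from B3LYP/def2-SVP, 16.1 kcal/mol, to B3LYP-D3(BJ)/def2-SVP, 17.3 kcal/mol. The moves of 137 steps computed alike in its class have the median +1.6 kcal/mol; the middle eight tenths reach from +0.9 kcal/mol to +1.8 kcal/mol: this step lies inside that span. What carries over to a next step computed alike is the barrier at B3LYP/def2-SVP plus the class's median, with an allowance of 0.7 kcal/mol, as an estimate of the barrier at B3LYP-D3(BJ)/def2-SVP: of the steps counted, eight of ten or more bear that out. The bare distance between this step's two barriers is 1.2 kcal/mol; after the median is added the sum, 17.7 kcal/mol, stands 0.4 kcal/mol away, within the allowance. The 137 steps counted include this step. On the same geometries the more reliable ωB97M-V/def2-TZVP gives this step a barrier of 33.8 kcal/mol.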